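`C[C:2]1=[N+:7]([O-:4])CCC1.C/[CH:8]=[CH:1]/C(F)(F)F`

Two bonds have to be made in this case, C2-C8 and O4-C1, in the step drawn as `C[C:2]1=[N+:7]([O-:4])CCC1.C/[CH:8]=[CH:1]/C(F)(F)F>>C[C@:2]12CCC[N:7]1[O:4][C@@H:1](C(F)(F)F)[C@@H:8]2C`. As drawn, from left to right, this step is a 1,3-dipolar cycloaddition of a nitrone to an alkene.

The nitrone `C[C:2]1=[N+:7]([O-:4])CCC1` is a five-membered ring. Within that ring, C2 carries a methyl group and is double-bonded to N7, which bears a positive formal charge and the negatively charged O4. The alkene `C/[CH:8]=[CH:1]/C(F)(F)F` has a methyl group on C8 and a trifluoromethyl group on C1, and each of these two carbons also bears one hydrogen. C2 therefore has to join the methyl-bearing alkene carbon, while O4 joins the carbon that bears the trifluoromethyl group.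

As drawn, C2-N7 drops to a single bond, and C8-C1 drops to a single bond. The product `C[C@H:8]1[C@H:1](C(F)(F)F)[O:4][N:7]2CCC[C@:2]12C` contains two five-membered rings that share one bond. The new ring runs through C2, N7, O4, C1 and C8, and neither N7 nor O4 carries a formal charge there. C2 now bears the methyl group, N7, C8 and a ring methylene group, and the product is drawn with a defined configuration at C2, C8 and C1.

The structures settle the connectivity; the energy along the path comes from the calculation. Throughout, energies are given in electronic energy at B3LYP-D3(BJ)/def2-SVP in the gas phase and a barrier is counted from the complex of the two partners, unless something else is named. Likewise, bond orders are Wiberg bond orders in the IAO basis.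

The atoms to watch are the pair C2 and C8 and the pair O4 and C1. The point at 3% of the stretch of the path in which the bonds change has an electronic energy at B3LYP-D3(BJ)/def2-SVP in the gas phase of 10.7 kcal/mol above the complex of the two partners, with 2.76 Å for C2-C8 (bond order 0.06), 2.54 Å for O4-C1 (0.07).

Where does the transition state lie? The transition state lies at 54% of the stretch of the path in which the bonds change. The calculated transition state has the exo shape. Endo and exo go by the alkene's methyl group here, and not by its trifluoromethyl group.

How high does it stand? The calculation gives a barrier of 22.3 kcal/mol in electronic energy above the complex of the two partners at B3LYP-D3(BJ)/def2-SVP in the gas phase. Beside it stands a barrier of 25.6 kcal/mol in electronic energy above the complex of the two partners at ωB97M-V/def2-TZVP//B3LYP-D3(BJ)/def2-SVP in the gas phase.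

How far have the two forming bonds come at the transition state? At the transition state the two forming bonds stand, on average, at 42% of their change in bond order; under 40% counts as early and over 60% as late, so it is central; the per cent of the stretch measures something else, the place on the way. The path runs in one stage.

Returning to C2-C8 and O4-C1 on the far side of the transition state, the point at 96% of the stretch of the path in which the bonds change has an electronic energy at B3LYP-D3(BJ)/def2-SVP in the gas phase of 1.2 kcal/mol below the complex of the two partners, with 1.66 Å for C2-C8 (bond order 0.90), 1.58 Å for O4-C1 (0.86).

The path goes on beyond the point at 96% of that stretch: the energy there is still 10.9 kcal/mol above the minimum at the product end of the path. The step as a whole comes with a -12.1 kcal/mol reaction energy in electronic energy between the minima at the two ends of the path at B3LYP-D3(BJ)/def2-SVP in the gas phase.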